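What sits on the reacting atoms? In the diene `[CH2:8]=[CH:9][CH:5]=[CH2:6]` the ends C8 and C6 are plain methylene carbons. In the ring compound `O=C1C=CC(=O)[C:1](Br)=[CH:3]1` C1 carries the bromine and C3 a hydrogen, and each of the two is joined to a carbonyl carbon. In the product `O=C1C=CC(=O)[C@:1]2(Br)[CH2:8][CH:9]=[CH:5][CH2:6][C@H:3]12` C8-C1 forms and C6-C3 forms, so a new six-membered ring is fused to the old one. C9-C5 rises to a double bond, while C8-C9, C5-C6 and C1-C3 each drop to a single bond. The reacting atoms form a ring of six at the transition state, which is endo.

How high should the climb be? The forecaster reasoned that a double bond flanked by two carbonyl groups would take up the diene easily. It thought that the bromine would help slightly by pulling electron density away, but that its size at the carbon becoming quaternary would raise the barrier somewhat. For the reaction energy the forecaster argued that turning two pi bonds into two sigma bonds should release much energy, and that lost conjugation with the carbonyl groups would take part of it back.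

A number needs a convention before it means anything: energies are given in electronic energy at ωB97M-V/def2-TZVP//B3LYP-D3(BJ)/def2-SVP in the gas phase, unless something else is named, and a barrier is counted from the separated molecules. The saddle point then stands at a barrier in electronic energy above the separated molecules at ωB97M-V/def2-TZVP//B3LYP-D3(BJ)/def2-SVP in the gas phase that comes to 13.8 kcal/mol. On the barrier, the blind forecast of 14.0 kcal/mol for the barrier in electronic energy above the separated molecules at ωB97M-V/def2-TZVP//B3LYP-D3(BJ)/def2-SVP in the gas phase was 0.2 kcal/mol too high, which counts as a hit. The blind forecast of -33.0 kcal/mol for the reaction energy in electronic energy between the separate, relaxed molecules of the two sides at ωB97M-V/def2-TZVP//B3LYP-D3(BJ)/def2-SVP in the gas phase was 13.7 kcal/mol too high.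

What does the kind of energy do to this figure? With the vibrations counted in, going from electronic energy to electronic energy with zero-point energy at B3LYP-D3(BJ)/def2-SVP in the gas phase raises the barrier, counted from the separated molecules, by 1.8 kcal/mol. The enthalpy of activation is the difference in enthalpy, meaning electronic energy with zero-point and thermal terms, between the saddle point and the starting molecules. For this step, going from electronic energy to enthalpy at B3LYP-D3(BJ)/def2-SVP in the gas phase moves the barrier, counted from the separated molecules, by 1.0 kcal/mol, which counts as about the same. Next in line, going from electronic energy to free energy (harmonic, 1 atm) at B3LYP-D3(BJ)/def2-SVP in the gas phase raises the barrier, counted from the separated molecules, by 15.0 kcal/mol. With the low modes treated after Grimme the calculation arrives at a barrier in free energy (low modes after Grimme, 1 atm) above the separated molecules at ωB97M-V/def2-TZVP//B3LYP-D3(BJ)/def2-SVP in the gas phase that comes to 29.1 kcal/mol. Changing the standard state as well leaves a barrier in free energy (low modes after Grimme, 1 M) above the separated molecules at ωB97M-V/def2-TZVP//B3LYP-D3(BJ)/def2-SVP in the gas phase that comes to 27.2 kcal/mol.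

And which figure does each level return on the same geometries? Side by side, the barrier in electronic energy above the separated molecules in the gas phase, always with the saddle point and the minima on both sides as optimised at B3LYP-D3(BJ)/def2-SVP, comes to 7.6 kcal/mol at B3LYP-D3(BJ)/def2-SVP, 6.9 kcal/mol at B3LYP-D3(BJ)/6-31G(d), 13.2 kcal/mol at M06-2X/def2-TZVP and 13.8 kcal/mol at ωB97M-V/def2-TZVP. Against the geometry's own level, going from B3LYP-D3(BJ)/def2-SVP to B3LYP-D3(BJ)/6-31G(d)//B3LYP-D3(BJ)/def2-SVP, in electronic energy in the gas phase, moves the barrier, counted from the separated molecules, by 0.6 kcal/mol, which counts as about the same. Likewise, going from B3LYP-D3(BJ)/def2-SVP to M06-2X/def2-TZVP//B3LYP-D3(BJ)/def2-SVP, in electronic energy in the gas phase, raises the barrier, counted from the separated molecules, by 5.6 kcal/mol.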